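`Clc1ccc([C:7]2=[CH:3][C@H:8]3O[C@@H:1]2[CH:2]=[CH:6]3)cc1`

Before any numbers, I read the drawing the way I read a route plan. The chlorophenyl group sits on C7, which carries the C3-C7 double bond and is also joined to the bridgehead C1. The other bridgehead, C8, is attached to C3. The oxygen bridges C1 and C8. The remaining double bond, C2-C6, has one hydrogen on each carbon and is tied to the bridgeheads through C1-C2 and C8-C6.

The step as drawn is `Clc1ccc([C:7]2=[CH:3][C@H:8]3O[C@@H:1]2[CH:2]=[CH:6]3)cc1>>Clc1ccc(-[c:7]2[cH:3][cH:8]o[cH:1]2)cc1.[CH:6]#[CH:2]`. As drawn, from left to right, this step is a retro-Diels-Alder loss of an alkyne from a 7-oxanorbornadiene to a furan.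

C8-C6 and C1-C2 break, and C2 and C6 leave as the alkyne, with C2-C6 rising to a triple bond. The ring of C1, C7, C3, C8 and the oxygen stays behind as the furan: C8-C3 and C7-C1 rise to double bonds, and C3-C7 drops to a single bond.

Two questions are open for anyone planning around this step. How high is the saddle point, and what separates the two sides? And how far does the answer differ from level to level on the same structures?

The saddle point and the minima on both sides were optimised at B3LYP-D3(BJ)/def2-SVP in the gas phase. Every other level below is a single point on those structures. Unless something else is named, an energy here is an electronic energy at B3LYP-D3(BJ)/def2-SVP in the gas phase, and a barrier is counted from the reactant at its lowest located minimum.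

For this loss of the alkyne, the calculation arrives at a barrier in electronic energy above the reactant at its lowest located minimum at B3LYP-D3(BJ)/def2-SVP in the gas phase that comes to 37.0 kcal/mol. The overall change comes with a 15.3 kcal/mol reaction energy in electronic energy between the separate, relaxed molecules of the two sides at B3LYP-D3(BJ)/def2-SVP in the gas phase. What part does the dispersion term play in that barrier? At B3LYP-D3(BJ)/def2-SVP, in electronic energy, the D3(BJ) dispersion term moves the barrier, counted from the reactant at its lowest located minimum, by 0.3 kcal/mol, which counts as about the same.

With that term taken out, the step has a barrier in electronic energy above the reactant at its lowest located minimum at B3LYP/def2-SVP//B3LYP-D3(BJ)/def2-SVP in the gas phase that comes to 37.3 kcal/mol. The overall change then carries a 9.7 kcal/mol reaction energy in electronic energy between the separate, relaxed molecules of the two sides at B3LYP/def2-SVP//B3LYP-D3(BJ)/def2-SVP in the gas phase.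

Changing the basis set brings a barrier in electronic energy above the reactant at its lowest located minimum at B3LYP/6-31G(d)//B3LYP-D3(BJ)/def2-SVP in the gas phase that comes to 39.3 kcal/mol. Beside it stands a 13.0 kcal/mol reaction energy in electronic energy between the separate, relaxed molecules of the two sides at B3LYP/6-31G(d)//B3LYP-D3(BJ)/def2-SVP in the gas phase. Against the starting level, set against B3LYP-D3(BJ)/def2-SVP, B3LYP/6-31G(d)//B3LYP-D3(BJ)/def2-SVP raises the barrier, counted from the reactant at its lowest located minimum, by 2.3 kcal/mol, both in electronic energy in the gas phase.

Next comes a barrier in electronic energy above the reactant at its lowest located minimum at M06-2X/6-31G(d)//B3LYP-D3(BJ)/def2-SVP in the gas phase that comes to 41.2 kcal/mol. The overall change goes with an 18.6 kcal/mol reaction energy in electronic energy between the separate, relaxed molecules of the two sides at M06-2X/6-31G(d)//B3LYP-D3(BJ)/def2-SVP in the gas phase. Set against B3LYP-D3(BJ)/def2-SVP, M06-2X/6-31G(d)//B3LYP-D3(BJ)/def2-SVP raises the barrier, counted from the reactant at its lowest located minimum, by 4.2 kcal/mol, both in electronic energy in the gas phase.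

The same name with its other basis set gives a barrier in electronic energy above the reactant at its lowest located minimum at M06-2X/6-311+G(d,p)//B3LYP-D3(BJ)/def2-SVP in the gas phase that comes to 38.5 kcal/mol. Paired with it is a 14.2 kcal/mol reaction energy in electronic energy between the separate, relaxed molecules of the two sides at M06-2X/6-311+G(d,p)//B3LYP-D3(BJ)/def2-SVP in the gas phase. Set against B3LYP-D3(BJ)/def2-SVP, M06-2X/6-311+G(d,p)//B3LYP-D3(BJ)/def2-SVP raises the barrier, counted from the reactant at its lowest located minimum, by 1.5 kcal/mol, both in electronic energy in the gas phase.

The final level in the series yields a barrier in electronic energy above the reactant at its lowest located minimum at ωB97M-V/def2-TZVP//B3LYP-D3(BJ)/def2-SVP in the gas phase that comes to 41.7 kcal/mol. For the two sides it has a 16.4 kcal/mol reaction energy in electronic energy between the separate, relaxed molecules of the two sides at ωB97M-V/def2-TZVP//B3LYP-D3(BJ)/def2-SVP in the gas phase. Set against B3LYP-D3(BJ)/def2-SVP, ωB97M-V/def2-TZVP//B3LYP-D3(BJ)/def2-SVP raises the barrier, counted from the reactant at its lowest located minimum, by 4.7 kcal/mol, both in electronic energy in the gas phase.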